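`[CH:7]#[N+:5][S-:2].[CH2:6]=[O:8]`

Which bonds have to be made and broken among C7, O8, S2 and C6? You read them off the drawing: `[CH:7]#[N+:5][S-:2].[CH2:6]=[O:8]>>[CH:7]1=[N:5][S:2][CH2:6][O:8]1`. As drawn, from left to right, this step is a 1,3-dipolar cycloaddition of a nitrile sulfide to a carbonyl group. On the left you have two molecules: the nitrile sulfide `[CH:7]#[N+:5][S-:2]`, a chain of C7, N5 and S2, and formaldehyde `[CH2:6]=[O:8]`, with C6 doubly bonded to O8. On the right you have one molecule, `[CH:7]1=[N:5][S:2][CH2:6][O:8]1`, a five-membered ring. What is new there? C7-O8 forms and S2-C6 forms, two new bonds. What is lost? O8-C6 drops to a single bond, and C7-N5, a triple bond on the left, stands as a double bond on the right. What sits at the reacting atoms? C7 carries one hydrogen and C6 carries two, while O8 and S2 carry none. On the left you see a formal plus charge on N5 and a formal minus charge on S2. The right side shows no formal charge. The geometries come from B3LYP-D3(BJ)/def2-SVP and stay the same at both levels; all energies are electronic energies in the gas phase; a reaction energy is the difference between the separate, relaxed molecules of the two sides. From B3LYP-D3(BJ)/def2-SVP to B3LYP-D3(BJ)/def2-TZVP this step's reaction energy goes from -38.9 kcal/mol to -37.7 kcal/mol: a shift of +1.2 kcal/mol. Among the 63 steps counted for this class, the median shift is +2.9 kcal/mol and eight of ten fall between +2.2 kcal/mol and +3.5 kcal/mol; among those counted, this step lies under that span. As to a further step of the class, the class's rule gives that step's reaction energy at B3LYP-D3(BJ)/def2-TZVP as the one at B3LYP-D3(BJ)/def2-SVP plus 2.9 kcal/mol, give or take 0.7 kcal/mol (how far that span reaches from its median); the margin tells how well the one level can stand in for the other in this class, not how accurate either is. For this step the rule yields -38.9 kcal/mol plus 2.9 kcal/mol, that is -36.0 kcal/mol; the value computed at B3LYP-D3(BJ)/def2-TZVP is -37.7 kcal/mol, a gap of 1.7 kcal/mol, outside the margin. With the geometries unchanged, a better level, ωB97M-V/def2-TZVP, gives this step a reaction energy of -46.2 kcal/mol.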